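Three bonds concern us in `CC(C)(Cl)[C:3]#[CH:5].C1CO[BH:6]O1>>CC(C)(Cl)[C:3](=[CH2:5])[B:6]1OCCO1`: C3-B6 and C5-H6 have to form, and B6-H6 has to break. As drawn, from left to right, this step is a hydroboration of an alkyne by a free monomeric borane, boron and hydrogen adding to one side over four centres. Partner A is `[CH:5]#[C:3]C(C)(C)Cl`, which bears C3 and C5, and partner B is `[BH:6]1OCCO1`, which bears H6 and B6.

Let us look at what stands around these atoms. C3 carries a carbon with two methyl groups and a chlorine, and C5 is the terminal end of the triple bond, with one hydrogen of its own. Partner B is a five-membered ring of boron, two oxygens and two carbons. That leaves us with some questions for the board. How long are the three bonds at the saddle point? Which of the two new bonds has come further? Which partner gives electrons, and what does it cost to bend each one into shape?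

Let us take the geometry to begin with. The optimised structure has lengths of 1.81 Å for C3-B6 and 1.72 Å for C5-H6 and 1.27 Å for B6-H6 at the transition state. For scale, we write up B6-H6 at 1.20 Å at the reactant end of the path, and beside it C3-B6 at 1.56 Å at the product end of the path and C5-H6 at 1.09 Å.

We fix our terms here: by bond order is meant the Wiberg bond order in the IAO basis, by charge the IAO charge, at B3LYP-D3(BJ)/def2-SVP. Now we can grade each bond. C3-B6 stands at 49% of its change in bond order at the transition state, and C5-H6 stands at 17% of its change in bond order. On the breaking side, B6-H6 stands at 30% of its change in bond order. Of the two new bonds, at the transition state, C3-B6 is further along than C5-H6. On average the three forming and breaking bonds stand at 32% of their change in bond order at the transition state, and the transition state is early. The path has a single stage.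

Which partner gives electrons? In the calculation, partner A has given up 0.21 e of charge at the transition state, and partner B has taken up 0.21 e of charge at the transition state. For C5 we write -0.21 e on C5 at the reactant end of the path beside -0.06 e on C5 at the transition state.

Now we come to the height of the step. What follows is enthalpy at ωB97M-V/def2-TZVP on geometries from B3LYP-D3(BJ)/def2-SVP in the gas phase, with each barrier counted from the separated molecules, wherever nothing else is named. The climb comes out as a barrier of 32.1 kcal/mol in enthalpy above the separated molecules at ωB97M-V/def2-TZVP//B3LYP-D3(BJ)/def2-SVP in the gas phase.

What does the bending cost each partner? The electronic distortion energy of partner A at B3LYP-D3(BJ)/def2-SVP in the gas phase, 7.9 kcal/mol, is smaller than that of partner B, 28.7 kcal/mol. We can put the pieces of the electronic energy on the board as well: the 7.9 kcal/mol of electronic energy to distort partner A, the 28.7 kcal/mol of electronic energy to distort partner B and the electronic interaction energy of -7.3 kcal/mol between them add up to the barrier of 29.3 kcal/mol in electronic energy above the separated molecules at B3LYP-D3(BJ)/def2-SVP in the gas phase.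

Where does the step end? It closes with a reaction energy that comes to -47.6 kcal/mol in enthalpy between the separate, relaxed molecules of the two sides at ωB97M-V/def2-TZVP//B3LYP-D3(BJ)/def2-SVP in the gas phase.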